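`CO[CH2:4][C@H:1](C=O)[O:8][C:5](SC)=[S:6]>>CO/[CH:4]=[CH:1]/C=O.CS[C:5](=[O:8])[SH:6]`

`CS[C:5](=[S:6])[O:8][C@@H:1](C=O)[CH2:4]c1ccco1>>CS[C:5]([SH:6])=[O:8].O=C/[CH:1]=[CH:4]/c1ccco1`

Each of the two reactions drawn here, read from left to right, is a Chugaev elimination.

Same in both the methoxy member and the 2-furyl member: the reacting core. Each starting molecule is a methyl xanthate. C1 carries an aldehyde group and the oxygen O8, O8 is bonded to the thiocarbonyl carbon C5, and C5 bears the sulfur S6 and a methylthio group. C4 is the neighbouring carbon of C1 and carries H4. Six atoms make up the reacting ring: H4, C4, C1, O8, C5 and S6. H4-S6 forms, H4-C4 breaks, and C1-O8 breaks as well. In the drawing, C4-C1 rises to a double bond, O8-C5 rises to a double bond, and C5-S6 drops to a single bond.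

The one change is the group on C4. The methoxy member has a methoxy group there, bonded through its oxygen; the 2-furyl member has a 2-furyl group, bonded through a ring carbon. In both, the group sits directly on a reacting atom, the carbon that gives up H4. Products: the same thiol fragment from both, with the former H4 on S6 and O8 double-bonded to C5, plus an enal drawn trans, with the aldehyde group on C1 and the varied group on C4.

A barrier means, for both members, the height above the reactant at its lowest located minimum; both kinds of energy rest on the geometries computed at B3LYP-D3(BJ)/def2-SVP, and the harmonic frequencies are computed there too; the numbers compared are barriers at B3LYP-D3(BJ)/def2-SVP in the gas phase; no lower barrier is named where the two lie within 1.0 kcal/mol; for the free energies every molecule counts as an ideal gas at 1 atm and 298.15 K.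

In electronic energy, the methoxy member has a barrier of 38.5 kcal/mol and the 2-furyl member one of 38.1 kcal/mol: 0.4 kcal/mol apart, and so too close to call.

For the methoxy member the barrier in free energy is 35.5 kcal/mol, for the 2-furyl member it is 33.3 kcal/mol: the two lie 2.2 kcal/mol apart, and the 2-furyl member has the lower barrier.

The methoxy member's barrier moves by -3.0 kcal/mol from electronic energy to free energy, the 2-furyl member's by -4.8 kcal/mol; the gap between the two, counted as the 2-furyl member's barrier less the methoxy member's, changes from -0.4 kcal/mol to -2.2 kcal/mol, by 1.8 kcal/mol.

Taking the counted pairs of the class together, 124 pairs of 141 reactions, the same change of the kind of energy moves a barrier by 5.1 kcal/mol in the median and a pair's gap by 0.7 kcal/mol, sizes without sign; eight of ten gaps move by 1.4 kcal/mol or less; of the 86 pairs whose gap is called in electronic energy, the order in free energy is the same in 70, the reverse in none and too close to call in 16; this pair is among those counted.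

If a further pair of this class is in question, carry the gap over from electronic energy to free energy unchanged and allow 1.4 kcal/mol, which covers eight cases of ten; against a gap's 0.7 kcal/mol, a barrier's own median move is 5.1 kcal/mol: twice as much or more; what is counted is what the change of the kind of energy does to a pair's gap, not the error of the harmonic treatment.

This pair's own move of the gap, 1.8 kcal/mol, lies beyond the 1.4 kcal/mol that covers eight cases of ten; in electronic energy the two are too close to call; in free energy the 2-furyl member has the lower barrier.

How often such an estimate holds was counted on some computed cases of the class; for further cases it may hold less often.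

The electronic barriers are better taken from ωB97M-V/def2-TZVP, which on the same geometries gives 46.4 kcal/mol for the methoxy member and 45.4 kcal/mol for the 2-furyl member.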